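Read off the drawing, `COC(=O)[C:8]1=[C:9](c2ccccc2)[CH2:3][C:7](=O)[O:1][CH2:5]1>>COC(=O)[C:8]([C:9](c1ccccc1)=[CH2:3])=[CH2:5].O=[C:7]=[O:1]` has a methyl ester group on C8 and a phenyl ring on C9, and those two carbons are the ends of the ring's carbon-carbon double bond. As drawn, from left to right, this step is a retro-hetero-Diels-Alder loss of carbon dioxide from a 3,6-dihydro-2-pyranone to a diene. The reactant `COC(=O)[C:8]1=[C:9](c2ccccc2)[CH2:3][C:7](=O)[O:1][CH2:5]1` is a six-membered cyclic ester with one oxygen in the ring. Going round from C9: C9 is bonded to the methylene carbon C3, C3 to the carbonyl carbon C7, C7 to the ring oxygen O1, O1 to the methylene carbon C5, and C5 to C8. C7 also carries the carbonyl oxygen outside the ring. C3 and C5 each carry two hydrogens. The product side holds two molecules. One is the diene `[CH2:5]=[C:8]([C:9](=[CH2:3])c1ccccc1)C(=O)OC`, a chain of four carbons, C3, C9, C8 and C5, with methylene ends at C3 and C5. Its ester group stands on the inner carbon next to the C5 end, and its phenyl ring on the inner carbon next to the C3 end. The other is carbon dioxide `O=[C:7]=[O:1]`, built from C7, O1 and the carbonyl oxygen. Two bonds break: C3-C7 and C5-O1. The product side has no bond between atoms that were apart in the reactant. C3-C9 rises to a double bond. C8-C5 rises to a double bond. O1-C7 rises to a double bond. C9-C8 drops to a single bond. All energies are electronic energies in the gas phase; by reaction energy is meant the difference between the separate, relaxed molecules of the two sides; the geometries come from B3LYP-D3(BJ)/def2-SVP and stay the same at both levels. This step's reaction energy is 4.1 kcal/mol at B3LYP-D3(BJ)/def2-SVP and -2.3 kcal/mol at B3LYP-D3(BJ)/def2-TZVP; that is a shift of -6.4 kcal/mol; the two levels give the reaction energy opposite signs. For this class (492 counted steps), the shift has its median at -6.4 kcal/mol; -7.1 kcal/mol to -5.9 kcal/mol holds eight of ten; this step is among those counted and lies inside that span. For a further step in this class, the class's rule gives its reaction energy at B3LYP-D3(BJ)/def2-TZVP as the one at B3LYP-D3(BJ)/def2-SVP less 6.4 kcal/mol, usually to within 0.7 kcal/mol, that span's farthest reach from its median; what the margin covers is the shift's spread among the counted steps, not the error of either level. On this step 4.1 kcal/mol less 6.4 kcal/mol gives -2.3 kcal/mol, which is the value computed at B3LYP-D3(BJ)/def2-TZVP to the tenth.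

How often such an estimate holds was counted on some computed cases of the class; for further cases it may hold less often.

For steps of this kind ωB97M-V/def2-TZVP puts the reaction energy about 6 kcal/mol higher than B3LYP-D3(BJ)/def2-TZVP does, which would make it about +4 kcal/mol for this step. Whether the step is uphill or downhill therefore depends on the level.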